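`CC(C)(c1ccc(F)cc1)[C:5]#[CH:8].Cl[B:1](Cl)[Cl:7]`

Take C5-B1, C8-Cl7 and B1-Cl7 in `CC(C)(c1ccc(F)cc1)[C:5]#[CH:8].Cl[B:1](Cl)[Cl:7]>>CC(C)(c1ccc(F)cc1)/[C:5](=[CH:8]/[Cl:7])[B:1](Cl)Cl`: which of these have to be made, and which broken? The step drawn here, read from left to right, is a haloboration of an alkyne, boron and the halogen adding to one side over four centres.

Start on the left: what are you looking at? One molecule is `[CH:8]#[C:5]C(C)(C)c1ccc(F)cc1`, a terminal alkyne. Its triple bond joins C5 and C8. C8 is the terminal end with its hydrogen, and C5 is the inner end, attached to a quaternary carbon that bears two methyl groups and a para-fluorophenyl ring. The other molecule is `Cl[B:1](Cl)[Cl:7]`, boron trichloride, in which B1 carries three chlorines, one of them labelled Cl7.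

And on the right? You find one molecule, `CC(C)(/C(=C/Cl)B(Cl)Cl)c1ccc(F)cc1`, a chlorinated alkene with a dichloroboryl group.

Now you can answer the question. C5-B1 forms, which puts boron on the inner carbon. C8-Cl7 forms, which puts the chlorine on the terminal carbon. B1-Cl7 breaks, and boron has exchanged that chlorine for a carbon. The triple bond C5-C8 becomes a double bond.

What does each end of that double bond carry on the right? C8 has Cl7 and its hydrogen; C5 has B1 and the quaternary carbon. And how do they stand in the drawing? Cl7 lies on the same side of C5-C8 as B1, and the hydrogen on C8 lies on the same side as the quaternary carbon.

In this class two molecules become one; each reaction energy is the difference between the separate, relaxed molecules of the two sides: what the product side has, less what the reactant side has; a single level serves throughout, B3LYP-D3(BJ)/def2-SVP in the gas phase, for geometries and harmonic frequencies too; each species counts as an ideal gas at 1 atm, 298.15 K; what is called the entropy term is minus the temperature times the change of entropy: plus where entropy is lost, minus where it is gained. This step's reaction energy is -19.8 kcal/mol in electronic energy and -5.2 kcal/mol in free energy: a correction of +14.6 kcal/mol. +12.2 kcal/mol is the entropy term by itself: two freely moving molecules have become one, which trades translation and rotation for vibration; the rest of the correction, +2.4 kcal/mol, is zero-point energy and thermal enthalpy. Whatever the class, over 30,148 computed steps in which two molecules become one, the largest with 28 non-hydrogen atoms, the median of the corrections is +18.1 kcal/mol and four in five fall between +16.0 kcal/mol and +19.8 kcal/mol; a step of an unknown class can go by the rule by the count of molecules: add 18.1 kcal/mol to its electronic reaction energy, with a margin of 2.1 kcal/mol. That count is mostly of cycloadditions, though, and a whole class of any kind can lie outside its margin, often at about 15 kcal/mol. Within the class, over 87 counted steps, the correction has its median at +13.9 kcal/mol; +12.8 kcal/mol to +15.1 kcal/mol holds four of five; the step told here stands inside that range. With the class known, add 13.9 kcal/mol to a further step's electronic reaction energy to get the one in free energy, with a margin of 1.2 kcal/mol, that range's farthest reach from its median, which covers at least four in five of the counted steps; both margins are on the correction between the two kinds of energy, neither on the level's own error. The rule by the count of molecules, worked on this step, gives -1.7 kcal/mol where the calculation has -5.2 kcal/mol: 3.5 kcal/mol apart, outside that rule's margin of 2.1 kcal/mol. Worked with the class's median, -19.8 kcal/mol plus 13.9 kcal/mol comes to -5.9 kcal/mol, which lies 0.7 kcal/mol from the computed -5.2 kcal/mol, inside the class's margin of 1.2 kcal/mol; on this step the class's rule is the closer of the two.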